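`O=[N+]([O-])c1ccc(/[C:4]([CH:1]=[CH2:9])=[CH:8]/[CH:2]=[C:5]=O)cc1`

On C4 sits a para-nitrophenyl ring, the one substituent on the reacting carbons besides the ketene oxygen on C5: `O=[N+]([O-])c1ccc(/[C:4]([CH:1]=[CH2:9])=[CH:8]/[CH:2]=[C:5]=O)cc1>>O=[N+]([O-])c1ccc([C:4]2=[CH:1][CH2:9][C:5](=O)[CH:2]=[CH:8]2)cc1`. The step drawn here, read from left to right, is a six-electron ring closure of a dienylketene to a cyclohexa-2,4-dienone.

Reading the reactant chain from its alkene end: C9 is a terminal methylene, doubly bonded to C1, which carries one hydrogen. C1 is singly bonded to C4, the carbon with the aryl ring, and C4 is doubly bonded to C8. C8 and C2 each carry one hydrogen and are joined by a single bond as drawn. C2 is doubly bonded to C5, and C5 is doubly bonded to the oxygen, which gives the ketene end of the chain. Across the double bond C8-C4, the vinyl arm and the ketene arm are drawn on the same side, with C1 and C2 cis. The chain C9, C1, C4, C8, C2, C5 holds six carbons, with C9 and C5 at its two ends.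

C5-C9 forms, and it is the one new bond between atoms that were apart in the reactant. C1-C9 drops to a single bond. C8-C4 drops to a single bond. C5-C2 drops to a single bond. C4-C1 rises to a double bond, and C2-C8 rises to a double bond. Nothing breaks outright, and the hydrogens stay on their carbons.

The product has a six-membered carbon ring. In it C5 is a ketone carbon, C9 is a ring methylene between C1 and C5, and C4 keeps the aryl ring on a ring double bond.

Both barriers are electronic energies in the gas phase, counted from the minimum at the reactant end of the path, on geometries from B3LYP-D3(BJ)/def2-SVP. +1.0 kcal/mol: by so much this step's barrier moves from B3LYP-D3(BJ)/def2-SVP, 6.9 kcal/mol, to B3LYP-D3(BJ)/def2-TZVP, 7.9 kcal/mol. Among the 44 steps of its class computed alike the median move is +1.0 kcal/mol; between +0.9 kcal/mol and +1.2 kcal/mol lie eight of ten: this step lies inside that span. What to allow for on a next step of this class computed alike: 0.2 kcal/mol around the barrier at B3LYP-D3(BJ)/def2-SVP with the class's median added, as in eight of ten or more of these steps. Tried on this step: 7.9 kcal/mol expected, 7.9 kcal/mol found at B3LYP-D3(BJ)/def2-TZVP: off by 0.0 kcal/mol, inside the allowance.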